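`CC(=O)c1ccc([S@:5](=O)[O:3][CH2:2][C:4](Cl)=[CH2:7])cc1`

We begin with the ring of five reacting atoms, S5, O3, C2, C4 and C7, in which the bonds change, and we put the whole reaction on the board: `CC(=O)c1ccc([S@:5](=O)[O:3][CH2:2][C:4](Cl)=[CH2:7])cc1>>CC(=O)c1ccc([S:5](=O)([CH2:7][C:4](Cl)=[CH2:2])=[O:3])cc1`.

The step drawn here, read from left to right, is a [2,3] rearrangement of an allyl sulfinate to an allyl sulfone.

Let us read the left side atom by atom. S5 carries a doubly bonded oxygen, the aryl ring and O3. O3 is bonded to the methylene carbon C2, and C2 is joined to C4, which bears the chlorine and a double bond to the terminal methylene C7. The aryl ring has an acetyl group para to S5. On the right, C7 is bonded to S5, S5 has two doubly bonded oxygens, one of them O3, and C2 is the terminal methylene.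

Two bonds have to change outright: C7-S5 forms and C2-O3 breaks. The drawing asks for more along the chain: C7-C4 drops to a single bond, C4-C2 rises to a double bond, and O3-S5 rises to a double bond.

So what do we want to know? Does the path pass through an intermediate, or do all these changes belong to one passage? Which of the two main bonds moves ahead of the other? And what happens to the charge on S5 and O3?

Let us go to the saddle point, which shows lengths of 2.49 Å for C7-S5 and 2.01 Å for C2-O3 at the transition state. The end points of these two bonds give us the scale: we have C2-O3 measuring 1.42 Å at the reactant end of the path and C7-S5 measuring 1.84 Å at the product end of the path.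

How far has each bond come? The bond orders are of Wiberg's kind, in the IAO basis and the charges are IAO charges, at B3LYP-D3(BJ)/def2-SVP. C7-S5 has covered 33% of the way to its product bond order at the transition state, and C2-O3 has covered 59% of the way to its product bond order. At the transition state, C7-S5 is less advanced than C2-O3. As for the sequence, along the path C2-O3 changes before C7-S5. Along the path the bonds change in one stage, and the transition state is central. Along the allyl chain, the optimised structure has a bond order of 1.39 for C4-C2 at the transition state and a bond order of 1.47 for C7-C4.

Now the charges at the two ends of the sulfur-oxygen link. For oxygen we set -0.56 e on O3 at the reactant end of the path beside -0.72 e on O3 at the transition state. For sulfur we set 1.23 e on S5 at the reactant end of the path beside 1.46 e on S5 at the transition state.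

Then the energies. The level is ωB97M-V/def2-TZVP//B3LYP-D3(BJ)/def2-SVP in the gas phase, the energies are given in electronic energy and a barrier is counted from the reactant at its lowest located minimum, unless something else is named. How high is the climb? The calculation gives a barrier that comes to 37.8 kcal/mol in electronic energy above the reactant at its lowest located minimum at ωB97M-V/def2-TZVP//B3LYP-D3(BJ)/def2-SVP in the gas phase. And where does the step end? It closes with a reaction energy that comes to -9.7 kcal/mol in electronic energy between the reactant and the product, each at its lowest located minimum at ωB97M-V/def2-TZVP//B3LYP-D3(BJ)/def2-SVP in the gas phase.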